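I start with what is drawn. One molecule is `C=CC=C`, a chain of four carbons with two double bonds. The other is `CC(=O)/C=C/Cl`, one double bond with a group on each end. The labelled reaction is `[CH2:7]=[CH:9][CH:5]=[CH2:1].CC(=O)/[CH:4]=[CH:3]/Cl>>CC(=O)[C@@H:4]1[CH2:7][CH:9]=[CH:5][CH2:1][C@H:3]1Cl`. C4 carries the acetyl group. C3 carries the chlorine, and the two groups stand trans across C4-C3. C7 and C1 are the methylene ends of the chain, and they carry no group. C9 and C5 are the inner carbons of the chain, each with one hydrogen.

Now the bonds. Two bonds form: C7-C4 and C1-C3. C4-C3 drops to a single bond. C7-C9 and C5-C1 drop to single bonds. C9-C5 rises to a double bond. I count the ring in the product: C4, C7, C9, C5, C1, C3. That makes six carbons, and the acetyl group and the chlorine stay on neighbouring ring atoms.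

Where is the fork, then? The bonds are the same on both routes. The two paths go by name: one is endo, the other exo, and in both the acetyl carbonyl group is s-cis to the reacting C4-C3 double bond. The endo path ends at `CC(=O)[C@@H:4]1[CH2:7][CH:9]=[CH:5][CH2:1][C@H:3]1Cl`. The exo path ends at `CC(=O)[C@H:4]1[CH2:7][CH:9]=[CH:5][CH2:1][C@@H:3]1Cl`. I compare the two drawings and find opposite stereo marks at C4 and at C3. These are mirror images, and each path gives both enantiomers, so the hand drawn is arbitrary.

Which of the two barriers is the smaller? The forecaster assumed that endo and exo would refer to the acetyl group. It reasoned that the trans pair would put the chlorine exo on the endo path and endo on the exo path. The forecaster thought that an endo acetyl group would bring its carbonyl carbon close to C9 and C5, with an attraction between them. It judged that an endo chlorine would offer no such attraction. Its filled orbitals should meet C9 and C5 in a mildly repulsive way. The forecaster argued that both factors would point the same way. The forecaster expected that the endo path would have the lower barrier.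

Unless something else is named, an energy here is an electronic energy at ωB97M-V/def2-TZVP on geometries from B3LYP-D3(BJ)/def2-SVP in the gas phase, and a barrier is counted from the separated molecules. For the two barriers, the blind forecast that the endo path would have the lower barrier does not hold: the barrier in electronic energy above the separated molecules at ωB97M-V/def2-TZVP//B3LYP-D3(BJ)/def2-SVP in the gas phase on the endo path, 17.3 kcal/mol, and that on the exo path, 17.9 kcal/mol, are about the same.

Next I walk the endo path to its transition state. The six reacting atoms form a ring there, and the two distances to watch belong to C7-C4 and C1-C3. Bond orders are Wiberg bond orders in the IAO basis and charges are IAO charges, at B3LYP-D3(BJ)/def2-SVP. I read the two distances now. C1-C3 at the endo transition state, 2.10 Å, is shorter than C7-C4, 2.44 Å. I commit to that and ask about progress. At the endo transition state, C7-C4 is less advanced than C1-C3.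

The exo path has the same two bonds to watch. C7-C4 at the exo transition state, 2.44 Å, is longer than C1-C3, 2.11 Å.

I put the two transition states side by side. The two paths are about the same in the C7-C4 distance, the C1-C3 distance, the charge on C7, the charge on C1, the charge on C4 and the charge on C3, all at the transition state. Where on the path do they stand? The transition state is early in both paths.

Now the fork itself. The barrier in electronic energy above the separated molecules at ωB97M-V/def2-TZVP//B3LYP-D3(BJ)/def2-SVP in the gas phase of the exo path and that of the endo path lie 0.6 kcal/mol apart, which counts as about the same. The endo path and the exo path lie too close to name a winner.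

Then the far side of the reaction, the two ring products. The reaction energy in electronic energy between the separate, relaxed molecules of the two sides at ωB97M-V/def2-TZVP//B3LYP-D3(BJ)/def2-SVP in the gas phase on the endo path, -48.4 kcal/mol, and that on the exo path, -48.4 kcal/mol, are about the same.

I keep one more pair of barriers for the end. The barrier in electronic energy above the separated molecules at B3LYP-D3(BJ)/def2-SVP in the gas phase on the endo path, 10.9 kcal/mol, and that on the exo path, 11.6 kcal/mol, are about the same.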